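The ring in which the bonds change has six atoms, and the reaction as drawn names them: `c1coc(/[CH:1]=[CH:2]/[CH:7]=[CH2:4])c1.C/[CH:8]=[CH:5]\C=O>>C[C@H:8]1[CH2:4][CH:7]=[CH:2][C@@H:1](c2ccco2)[C@H:5]1C=O`. The step drawn here, read from left to right, is a Diels-Alder reaction. C1, C2, C7 and C4 are the chain of four carbons in `[CH2:4]=[CH:7]/[CH:2]=[CH:1]/c1ccco1`, with the furan ring on C1. C5 and C8 are the alkene carbons of `C/[CH:8]=[CH:5]\C=O`, with the formyl group on C5 and the methyl group on C8. Two bonds form, C4-C8 and C1-C5. C2-C1 drops to a single bond, C4-C7 drops to a single bond and C8-C5 drops to a single bond, while C7-C2 rises to a double bond. The saddle point of this step is endo, with the formyl group as reference, and s-cis. How high is the barrier at that saddle point? Does the answer stay one number when the kind of energy or the level of theory changes?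

The setting, unless another is named: electronic energy, ωB97M-V/def2-TZVP//B3LYP-D3(BJ)/def2-SVP, the gas phase, with a barrier measured from the separated molecules. Computed this way, the step has a 17.9 kcal/mol barrier at ωB97M-V/def2-TZVP//B3LYP-D3(BJ)/def2-SVP in the gas phase, in electronic energy, above the separated molecules. The bare electronic energy is only the starting point of a series. The vibrational zero point comes next, and the calculation arrives at a 19.7 kcal/mol barrier at ωB97M-V/def2-TZVP//B3LYP-D3(BJ)/def2-SVP in the gas phase, in electronic energy with zero-point energy, above the separated molecules. Enthalpy is the following kind, with an 18.8 kcal/mol barrier at ωB97M-V/def2-TZVP//B3LYP-D3(BJ)/def2-SVP in the gas phase, in enthalpy, above the separated molecules. On the level of the geometries, at B3LYP-D3(BJ)/def2-SVP in the gas phase, enthalpy in place of electronic energy moves the barrier, counted from the separated molecules, by 0.9 kcal/mol: the two values count as about the same.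

The free energy of activation is the difference in Gibbs free energy between the saddle point and the reactants at a given temperature and standard state. With harmonic vibrations throughout, the calculation reaches a 33.0 kcal/mol barrier at ωB97M-V/def2-TZVP//B3LYP-D3(BJ)/def2-SVP in the gas phase, in free energy (harmonic, 1 atm), above the separated molecules. The matching step on the level of the geometries reads as a shift: at B3LYP-D3(BJ)/def2-SVP in the gas phase, free energy (harmonic, 1 atm) in place of electronic energy raises the barrier, counted from the separated molecules, by 15.1 kcal/mol. The treatment of the low modes is the next choice, and it leads to a 33.9 kcal/mol barrier at ωB97M-V/def2-TZVP//B3LYP-D3(BJ)/def2-SVP in the gas phase, in free energy (low modes after Grimme, 1 atm), above the separated molecules. The standard state is the remaining choice. The harmonic treatment then comes to a 31.1 kcal/mol barrier at ωB97M-V/def2-TZVP//B3LYP-D3(BJ)/def2-SVP in the gas phase, in free energy (harmonic, 1 M), above the separated molecules. With both choices made, the step stands at a 32.0 kcal/mol barrier at ωB97M-V/def2-TZVP//B3LYP-D3(BJ)/def2-SVP in the gas phase, in free energy (low modes after Grimme, 1 M), above the separated molecules.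

What happens when the structures stay as they are and only the method of the single-point energy changes? With the saddle point and the minima on both sides kept as optimised at B3LYP-D3(BJ)/def2-SVP, the barrier in electronic energy above the separated molecules in the gas phase comes to 11.3 kcal/mol at B3LYP-D3(BJ)/def2-SVP, 15.1 kcal/mol at ωB97X-D/def2-SVP, 17.9 kcal/mol at ωB97X-D/def2-TZVP and 17.9 kcal/mol at ωB97M-V/def2-TZVP. Set against the level of the geometries, from B3LYP-D3(BJ)/def2-SVP to ωB97X-D/def2-SVP//B3LYP-D3(BJ)/def2-SVP the barrier, counted from the separated molecules, rises by 3.8 kcal/mol; both barriers are in electronic energy in the gas phase. Likewise, from B3LYP-D3(BJ)/def2-SVP to ωB97X-D/def2-TZVP//B3LYP-D3(BJ)/def2-SVP the barrier, counted from the separated molecules, rises by 6.6 kcal/mol; both barriers are in electronic energy in the gas phase.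

The step ends in a new six-membered carbocycle, in which the one remaining ring double bond joins C7 and C2. The reaction has a reaction energy of -29.4 kcal/mol at B3LYP-D3(BJ)/def2-SVP in the gas phase, in electronic energy, between the minima at the two ends of the path. The step shows a reaction energy of -36.2 kcal/mol at ωB97M-V/def2-TZVP//B3LYP-D3(BJ)/def2-SVP in the gas phase, in electronic energy, between the minima at the two ends of the path.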